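The forecaster thought of a swap as soon as it saw the two molecules. I follow that thought before I touch any number. The reaction is `C[CH:6]=[O:4].C[O:1][C:2]#N>>C[O:1][CH:6](C)[O:4][C:2]#N`. I read the drawing. O1 carries a methyl group and sits on C2, the carbon of the cyano group. C6 and O4 are the carbonyl pair of the aldehyde. C6-O1 forms. O4-C2 forms. O1-C2 breaks. The reacting atoms O1, C6, O4 and C2 make a ring of four atoms at the transition state. The product has C6 bearing both a methoxy group and a cyanate group.

Now the reasoning toward the guesses. The forecaster reasoned that the cyano carbon would attract the carbonyl oxygen. It reasoned that the departing methoxy oxygen would be caught by the aldehyde carbon. The forecaster judged a four-centre arrangement to be geometrically awkward, and it thought that orbital overlap there would be poor. The forecaster argued that nothing around the molecules would steady a separation of charge. It expected a barrier above that of ordinary additions. On geometry, the forecaster assumed that the bond from the methoxy oxygen to the cyano carbon would start out short through conjugation with the cyano group. It expected this bond to be stretched only moderately at the saddle point. The new bond to the aldehyde carbon should still be long there, in the forecaster's view. With the old bond partly gone and the new ones partly made, the forecaster concluded that the saddle point would lie midway between the two ends.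

That is the forecast. I move on to the calculation. Names come first: partner A is `C[CH:6]=[O:4]`, which bears O4 and C6, and partner B is `C[O:1][C:2]#N`, which bears O1 and C2.

I start with geometry. The bond that breaks is my opening question. The optimised path begins with an O1-C2 distance of 1.28 Å at the reactant end of the path. At the saddle point I find an O1-C2 distance of 1.47 Å at the transition state. On this stretch, the forecast of 1.75 Å for O1-C2 is 0.28 Å longer than the calculated value.

Next the bond from the methoxy oxygen to the aldehyde carbon. The saddle point has a C6-O1 distance of 1.74 Å. The forecast of 1.95 Å for C6-O1 is 0.21 Å longer than the calculated value.

The other new bond completes the ring. Here C6-O1 at the transition state, 1.74 Å, is longer than O4-C2, 1.64 Å. The saddle point carries a single imaginary frequency of 614i cm-1.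

Now I ask how high it lies. A convention before any energy: energies are given in electronic energy at ωB97M-V/def2-TZVP//B3LYP-D3(BJ)/def2-SVP in the gas phase, unless something else is named, and a barrier is counted from the separated molecules. I split the cost at the geometry level. The 14.3 kcal/mol of electronic energy to distort partner A, the 31.4 kcal/mol of electronic energy to distort partner B and the electronic interaction energy of 2.1 kcal/mol between them add up to the barrier of 47.8 kcal/mol in electronic energy above the separated molecules at B3LYP-D3(BJ)/def2-SVP in the gas phase. I commit to that split and go to the other functionals. One of them yields a barrier of 50.9 kcal/mol in electronic energy above the separated molecules at M06-2X/def2-TZVP//B3LYP-D3(BJ)/def2-SVP in the gas phase. The reference value is a barrier of 50.1 kcal/mol in electronic energy above the separated molecules at ωB97M-V/def2-TZVP//B3LYP-D3(BJ)/def2-SVP in the gas phase. Set against it, the blind forecast of 40.0 kcal/mol for the barrier in electronic energy above the separated molecules at ωB97M-V/def2-TZVP//B3LYP-D3(BJ)/def2-SVP in the gas phase lies 10.1 kcal/mol under the calculated value.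

The remaining question is where on the path the saddle point sits. I need a measure for that: by bond order is meant the Wiberg bond order in the IAO basis, by charge the IAO charge, at B3LYP-D3(BJ)/def2-SVP. I take the bonds one at a time. C6-O1 stands at 49% of its change in bond order at the transition state. O4-C2 stands at 47% of its change in bond order. O1-C2 stands at 35% of its change in bond order. Over the set, the three forming and breaking bonds have made 44% of their change in bond order on average. As to the position, the blind forecast that the transition state would be central holds: the transition state is central.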